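Take the bonds that have to be made and broken in `C[C@@:7]1([CH:6]=O)[CH:5]=[CH:4][CH:1]=[C:9]1C(F)(F)F>>C[C:7]1=[CH:5][CH:4]=[CH:1][C@:9]1(C(F)(F)F)[CH:6]=O`: C6-C9 has to form and C6-C7 has to break. The step drawn here, read from left to right, is a [1,5]-sigmatropic shift of an acyl group around a cyclopentadiene ring.

What are you looking at on the left? The reactant `C[C@@:7]1([CH:6]=O)[CH:5]=[CH:4][CH:1]=[C:9]1C(F)(F)F` is a cyclopentadiene, a five-membered carbon ring of C7, C5, C4, C1 and C9. C7 is its one saturated ring atom, and it carries two substituents: a methyl group and the formyl group whose carbon is C6. That gives C7 four carbon neighbours: the methyl carbon, C6, C5 and C9. The other four ring atoms make up the diene: C5 is double-bonded to C4, C1 is double-bonded to C9, and a single bond joins C4 to C1. C5, C4 and C1 each hold one hydrogen, while C9 holds a trifluoromethyl group and no hydrogen.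

Where does the formyl group have to land? On C9, the ring neighbour of C7. C6 keeps its hydrogen and its oxygen, as drawn. Does the methyl group go with it? No: it stays on C7, and the trifluoromethyl group stays on C9.

What must the ring do in the same step? Four of its bonds change order. C7-C5 rises to a double bond. C1-C4 rises to a double bond. C9-C1 drops to a single bond. C4-C5 drops to a single bond.

In the product `C[C:7]1=[CH:5][CH:4]=[CH:1][C@@:9]1([CH:6]=O)C(F)(F)F`, C9 is the new saturated ring atom, bearing the trifluoromethyl group and the formyl group, and C7 bears the methyl group alone as a member of the new diene.

On geometries from B3LYP-D3(BJ)/def2-SVP throughout: electronic energies in the gas phase, with barriers from the reactant at its lowest located minimum. This step's barrier reads 25.4 kcal/mol at B3LYP/def2-SVP and 25.6 kcal/mol at B3LYP-D3(BJ)/def2-SVP, a move by +0.2 kcal/mol. The 136 steps of its class computed alike show +0.4 kcal/mol in the median for that change, eight of ten between -0.3 kcal/mol and +1.2 kcal/mol: this step lies inside that span. The class's median move, +0.4 kcal/mol, is small: what counts on a next step of this class computed alike is the allowance: the barrier at B3LYP/def2-SVP with the median added came within 0.8 kcal/mol of the barrier at B3LYP-D3(BJ)/def2-SVP in eight of ten or more of these steps. This step's own sum, 25.8 kcal/mol, misses its barrier at B3LYP-D3(BJ)/def2-SVP by 0.2 kcal/mol: within the allowance; without the median added the miss is 0.2 kcal/mol; this step is itself among the 136 steps counted.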